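What could the forecaster see, and what was hidden from it? It saw the drawn structures, the list of bonds that change, and the question; every number of the calculation was hidden. The open-chain reactant is `C=[C:3](/[N:8]=[CH:5]\C)[N:7](C)O`, and the product is `[CH2-][C:3]1=[N:8][C@@H:5](C)[N@+:7]1(C)O`. Reading the two side by side, N7 carries a methyl group and a hydroxyl group on both sides of the arrow. C5 is the imine carbon with its own methyl group. The new bond N7-C5 forms, so a ring of four atoms closes through C3, N8, C5 and N7. In the product as drawn, N7 bears a formal positive charge and the terminal methylene carbon a formal negative one.

What did the forecaster make of this? The forecaster reasoned that building a four-membered ring would be costly. It reasoned that the two separated charges would find nothing around them to steady them. The hydroxyl group was thought to make N7 a poorer nucleophile, and the methyl group on C5 was expected to hamper the approach somewhat. The forecaster judged that C5 would not be strongly electrophilic. From all this the forecaster concluded that the step should be strongly endothermic. A product-like saddle point was therefore expected, with a forming bond that should stand close to its final length. The barrier was expected to be of the order of the reaction energy itself.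

What has to be known before any of this can be weighed? A convention for the energies comes before anything else: the level is ωB97M-V/def2-TZVP//B3LYP-D3(BJ)/def2-SVP in the gas phase and the energies are given in electronic energy, unless something else is named; a barrier is counted from the minimum at the reactant end of the path. How does the step unfold? According to the calculation, along the path the bonds change in one stage. How much does the product cost? The calculation gives a reaction energy of 31.7 kcal/mol in electronic energy between the minima at the two ends of the path at ωB97M-V/def2-TZVP//B3LYP-D3(BJ)/def2-SVP in the gas phase. How high is the climb, and does it depend on the functional? The calculation finds that on this one geometry the barrier in electronic energy above the minimum at the reactant end of the path in the gas phase comes to 44.8 kcal/mol at B3LYP-D3(BJ)/def2-SVP, 45.2 kcal/mol at M06-2X/def2-TZVP and 44.3 kcal/mol at ωB97M-V/def2-TZVP.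

Where does the new bond stand at the top? The calculation places N7-C5 at 1.89 Å at the transition state, and the closed ring has N7-C5 at 1.57 Å at the product end of the path. To speak of how far the bonding has gone, one more convention is needed: by bond order is meant the Wiberg bond order in the IAO basis, by charge the IAO charge, at B3LYP-D3(BJ)/def2-SVP. The saddle point shows N7-C5 with a bond order of 0.53 at the transition state, and N7-C5 has made 63% of its change in bond order. The two ring bonds at N8 appear there as C3-N8 with a bond order of 1.27 and C5-N8 with a bond order of 1.27. The charges at the reactant end are -0.07 e on N7 at the reactant end of the path and 0.06 e on C5. At the top the calculation gives 0.06 e on N7 at the transition state and 0.17 e on C5.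

Now the items one by one. On the barrier: the blind forecast of 45.0 kcal/mol for the barrier in electronic energy above the minimum at the reactant end of the path at ωB97M-V/def2-TZVP//B3LYP-D3(BJ)/def2-SVP in the gas phase came out 0.7 kcal/mol too high, which counts as a hit. On the position of the saddle point: the blind forecast that the transition state would be late holds: the saddle point is late. On the length of the forming bond: the blind forecast of 1.75 Å for N7-C5 at the transition state came out 0.14 Å too short, which counts as a hit.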